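The question is what number stands for the barrier of this step, and how far that number depends on the kind of energy and the level of theory. In the reaction `C/[N:6]=[CH:4]/[N-:3][N+:5]#[C:9]c1ccc(Br)cc1>>C[n:6]1[cH:4][n:3][n:5][c:9]1-c1ccc(Br)cc1`, a methyl group sits on N6 and a para-bromophenyl group sits on C9. N6 is doubly bonded to C4, which carries one hydrogen and is joined to N3. N3 bears the formal negative charge, N5 bears the formal positive charge, and N5 is triply bonded to C9. C9-N6 forms, N3-C4 rises to a double bond, N5-C9 drops to a double bond and C4-N6 drops to a single bond. The drawn product is a five-membered ring that carries both groups. As drawn, from left to right, this step is a ring closure of an N-imidoyl nitrile imine to a 4H-1,2,4-triazole.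

How high is the climb to the saddle point of this step? Which value does each kind of energy assign to it, and what do other levels give on the same structures? Energies are given in electronic energy at ωB97M-V/def2-TZVP//B3LYP-D3(BJ)/def2-SVP in the gas phase and a barrier is counted from the reactant at its lowest located minimum, unless something else is named. The bare electronic energy gives a 4.8 kcal/mol barrier at ωB97M-V/def2-TZVP//B3LYP-D3(BJ)/def2-SVP in the gas phase, in electronic energy, above the reactant at its lowest located minimum.

Zero-point energy is the vibrational energy that a molecule retains in its lowest vibrational state. Including it brings a 4.4 kcal/mol barrier at ωB97M-V/def2-TZVP//B3LYP-D3(BJ)/def2-SVP in the gas phase, in electronic energy with zero-point energy, above the reactant at its lowest located minimum. Enthalpy comes next, with a 3.8 kcal/mol barrier at ωB97M-V/def2-TZVP//B3LYP-D3(BJ)/def2-SVP in the gas phase, in enthalpy, above the reactant at its lowest located minimum. The step then has a 5.4 kcal/mol barrier at ωB97M-V/def2-TZVP//B3LYP-D3(BJ)/def2-SVP in the gas phase, in free energy (harmonic, 1 atm), above the reactant at its lowest located minimum. Treating the low modes after Grimme gives a 5.1 kcal/mol barrier at ωB97M-V/def2-TZVP//B3LYP-D3(BJ)/def2-SVP in the gas phase, in free energy (low modes after Grimme, 1 atm), above the reactant at its lowest located minimum. The change of standard state comes last among the kinds of energy, first for the harmonic treatment, with a 5.4 kcal/mol barrier at ωB97M-V/def2-TZVP//B3LYP-D3(BJ)/def2-SVP in the gas phase, in free energy (harmonic, 1 M), above the reactant at its lowest located minimum. For the treatment after Grimme, the calculation has a 5.1 kcal/mol barrier at ωB97M-V/def2-TZVP//B3LYP-D3(BJ)/def2-SVP in the gas phase, in free energy (low modes after Grimme, 1 M), above the reactant at its lowest located minimum.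

Now the level of theory. Keeping the structures of the saddle point and of the minima on both sides as B3LYP-D3(BJ)/def2-SVP gave them, the barrier in electronic energy above the reactant at its lowest located minimum in the gas phase is 6.0 kcal/mol at B3LYP-D3(BJ)/def2-SVP, 6.4 kcal/mol at B3LYP/6-31G(d), 6.3 kcal/mol at M06-2X/6-31G(d), 6.0 kcal/mol at ωB97X-D/def2-TZVP and 4.8 kcal/mol at ωB97M-V/def2-TZVP. How far does each level move the barrier from the one that supplied the geometries? For the first comparison, going from B3LYP-D3(BJ)/def2-SVP to B3LYP/6-31G(d)//B3LYP-D3(BJ)/def2-SVP, in electronic energy in the gas phase, moves the barrier, counted from the reactant at its lowest located minimum, by 0.4 kcal/mol: the two values count as about the same. In the second, going from B3LYP-D3(BJ)/def2-SVP to M06-2X/6-31G(d)//B3LYP-D3(BJ)/def2-SVP, in electronic energy in the gas phase, moves the barrier, counted from the reactant at its lowest located minimum, by 0.3 kcal/mol: the two values count as about the same. Finally, going from B3LYP-D3(BJ)/def2-SVP to ωB97X-D/def2-TZVP//B3LYP-D3(BJ)/def2-SVP, in electronic energy in the gas phase, moves the barrier, counted from the reactant at its lowest located minimum, by 0.0 kcal/mol: the two values count as about the same.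

The step leads to the ring. It has a -52.2 kcal/mol reaction energy at B3LYP-D3(BJ)/def2-SVP in the gas phase, in electronic energy, between the minima at the two ends of the path. It also has a -60.8 kcal/mol reaction energy at ωB97M-V/def2-TZVP//B3LYP-D3(BJ)/def2-SVP in the gas phase, in electronic energy, between the minima at the two ends of the path.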